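Groups, straight off the drawing of `O=C[C:9]#[C:8][CH2:2][O:5][CH:3]=[CH2:4]>>O=C[C:9]([CH2:4][CH:3]=[O:5])=[C:8]=[CH2:2]`: an aldehyde group sits on C9, at one end of the triple bond C8-C9, and a methylene group, C2, sits on the other end, C8. C2 carries O5, and O5 carries a vinyl group, with C3 bonded to O5 and C4 as the methylene end of the double bond C4-C3. The reactant `[CH2:4]=[CH:3][O:5][CH2:2][C:8]#[C:9]C=O` is an ether, then: vinyl on one side of O5, the alkyne-bearing methylene on the other.

As drawn, from left to right, this step is a propargyl Claisen-type [3,3]-sigmatropic rearrangement to an allene.

The reacting atoms make up the chain C4, C3, O5, C2, C8, C9, with C4 and C9 as its two ends. One bond forms and one breaks. C4-C9 is the new bond, joining the vinyl end to the alkyne carbon that holds the aldehyde group. O5-C2 breaks, which takes the ether apart on its alkyne side. Four bonds of the chain change order: C3-O5 rises to a double bond, C4-C3 drops to a single bond, C2-C8 rises to a double bond, and C8-C9 drops from a triple to a double bond. At the saddle point the reacting atoms form a ring of six atoms. The aldehyde group on C9 stands outside that set and keeps its carbon-oxygen double bond on both sides of the arrow. No hydrogen moves.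

The product `[CH2:2]=[C:8]=[C:9](C=O)[CH2:4][CH:3]=[O:5]` has an allene, with C8 in the middle, C2 as its methylene terminus and C9 at the other end. C9 now bears the aldehyde group and a new two-carbon arm, C4 then C3, which ends in a second aldehyde group with O5 as its oxygen.

Both barriers are electronic energies in the gas phase, counted from the reactant at its lowest located minimum, on geometries from B3LYP-D3(BJ)/def2-SVP. This step's barrier reads 21.9 kcal/mol at B3LYP-D3(BJ)/def2-SVP and 22.7 kcal/mol at B3LYP-D3(BJ)/def2-TZVP, a move by +0.8 kcal/mol. The class's own record, 112 steps computed alike: a median move of -1.1 kcal/mol, eight of ten from -1.8 kcal/mol to +0.3 kcal/mol: this step lies over the upper end of that span. Add the class's median to a barrier at B3LYP-D3(BJ)/def2-SVP: in eight of ten or more of these steps the sum lay within 1.4 kcal/mol of the barrier at B3LYP-D3(BJ)/def2-TZVP; on a next step of the class allow for as much. For this step the sum did not come within the allowance: 20.8 kcal/mol, 1.9 kcal/mol from its barrier at B3LYP-D3(BJ)/def2-TZVP; without the median added the miss is 0.8 kcal/mol; this step is itself among the 112 steps counted.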